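`Cc1cc[n:9]c2nc(-c3cccc(Cl)c3)cc(O)c12`
`C[CH2:1][Br:5]`

The ring nitrogen N9 of the substrate `Cc1cc[n:9]c2nc(-c3cccc(Cl)c3)cc(O)c12` bears no substituent, and its two ring neighbours are a methine carbon and a ring-fusion carbon that also bears the second ring nitrogen. The methyl group stands on the ring carbon para to N9, while the hydroxyl and chlorophenyl groups sit on the other ring. The reacting carbon C1 of the bromoethane `C[CH2:1][Br:5]` bears Br5, a methyl group and two hydrogens. The product side shows `Cc1cc[n+:9]([CH2:1]C)c2nc(-c3cccc(Cl)c3)cc(O)c12`, in which N9 bears an ethyl group and a formal positive charge, together with `[Br-:5]`.

The drawing shows a substitution of halide by the ring nitrogen of a pyridine-type ring. N9-C1 forms and C1-Br5 breaks in the same step. How long are these two bonds at the transition state? The calculation gives a C1-Br5 separation of 1.96 Å at the reactant end. Next to it stands 2.00 Å for N9-C1 and 2.59 Å for C1-Br5 at the saddle. The new bond appears with N9-C1 measuring 1.49 Å at the path's product end.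

Two further quantities enter now: charges and Wiberg bond orders are from GFN2-xTB. How far has each bond changed? The computed structure has N9-C1 with a bond order of 0.36 at the saddle and C1-Br5 with a bond order of 0.47. Which partner gives electrons? The substrate has given up charge at the transition state, and the bromoethane has taken up charge at the transition state.

How high is the barrier? The structures and energies stem from OrbMol v2, a neural network potential. Throughout, numbers mean gas-phase free energy (1 atm, 298 K, low modes after Grimme), counted from the partners' complex, unless noted. For this step the calculation yields a barrier that comes to 31.3 kcal/mol. The path started from one starting conformer. The potential was built to copy ωB97M-V with def2-TZVPD.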